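`COC(=O)[c:2]1nc[cH:1][n:5][n:3]1.C[C:9]#[CH:4]`

The ester group sits on C2 of the triazine `COC(=O)[c:2]1nc[cH:1][n:5][n:3]1`, whose ring neighbours are N3 and the unlabelled ring nitrogen, while C1 carries only hydrogen and has N5 as one ring neighbour. On the alkyne `C[C:9]#[CH:4]`, C9 carries the methyl group and C4 carries hydrogen. The whole step as drawn: `COC(=O)[c:2]1nc[cH:1][n:5][n:3]1.C[C:9]#[CH:4]>>COC(=O)[c:2]1nc[cH:1][cH:4][c:9]1C.[N:5]#[N:3]`. The step drawn here, read from left to right, is a Diels-Alder reaction of a triazine or pyridazine with an alkyne in which dinitrogen leaves in the same kinetic step. From the saddle point the path followed at this level leads down to the aromatic ring and dinitrogen and passes the bicyclic adduct's geometry without stopping at a minimum.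

Now the bonds. C2 and C1 are opposite positions of the six-membered ring, linked on one side through N3 and N5. The alkyne bridges these two positions: C2-C9 forms and C1-C4 forms. On the nitrogen side, C2-N3 breaks and N5-C1 breaks. The N3-N5 ring bond ends as the triple bond of dinitrogen, `N#N`. C9-C4, a triple bond in the alkyne, ends as a ring bond. New in `COC(=O)[c:2]1nc[cH:1][cH:4][c:9]1C` is a pyridine ring, whose one nitrogen is the unlabelled nitrogen of the triazine. In it, C2 bears the ester group, its neighbour C9 bears the methyl group, and C1 and C4 each bear hydrogen.

Both barriers are electronic energies in the gas phase, counted from the separated molecules, on geometries from B3LYP-D3(BJ)/def2-SVP. This step's barrier reads 17.3 kcal/mol at B3LYP-D3(BJ)/def2-SVP and 22.2 kcal/mol at ωB97M-V/def2-TZVP, a move by +4.9 kcal/mol. The moves of 296 steps computed alike in its class have the median +4.1 kcal/mol; between +3.0 kcal/mol and +6.4 kcal/mol fall eight of ten moves: this step lies inside that span. Take the barrier at B3LYP-D3(BJ)/def2-SVP of a next step computed alike and add the median of its class; the barrier at ωB97M-V/def2-TZVP should lie within 2.3 kcal/mol of that: for eight of ten or more of the counted steps the allowance was enough. Two distances for this step: 4.9 kcal/mol between its barriers at B3LYP-D3(BJ)/def2-SVP and at ωB97M-V/def2-TZVP as they stand, 0.8 kcal/mol once the median is added (21.4 kcal/mol): the latter is within the allowance. This step is itself among the 296 steps counted.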